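Straight off the drawing, `COC[C@H](C)[CH:1]=[O+:9][BH3-:3]>>COC[C@H](C)[CH2:1][O:9][BH2:3]`: C1 is a formyl carbon with one hydrogen of its own, and it stands on a saturated stereocentre that bears a methyl group and a methoxymethyl group. O9 is double-bonded to C1 and carries the formal plus charge. B3 sits on O9 with three hydrogens, H3 among them, and carries the formal minus charge. The reactant is one molecule, then: an aldehyde with borane bound at its carbonyl oxygen. H3 travels from boron to carbon: H3-C1 forms, B3-H3 breaks, and in the same step C1-O9 drops to a single bond. The product is uncharged as drawn: C1 now bears two hydrogens, and B3 keeps two hydrogens beside its bond to O9.

The numbers of 37 reactions of our own computing, each, as drawn, a hydride shift from boron to carbon in the Lewis adduct of a borane and a carbonyl compound, stand together on a card (a summary in numbers, counted over reactions of one class) of this reaction's class; these reactions all start from the adduct of an aldehyde whose formyl group stands on a saturated carbon, and borane or dimethylborane, and have their barrier counted from that adduct, not from the free reactants. Electronic energies throughout, at ωB97M-V/def2-TZVP//B3LYP-D3(BJ)/def2-SVP in the gas phase; barriers are measured from the minimum at the reactant end of the path. From 11.0 kcal/mol to 14.1 kcal/mol run the middle eight tenths of the card's barriers; the median of all is 13.3 kcal/mol. On its own members, one left out at a time, the card's estimate errs by 0.9 kcal/mol on the mean and stays within two kcal/mol for 86% of them. This reaction's own estimate, made without it, is 13.3 kcal/mol. For this reaction the calculation gives a barrier of 13.2 kcal/mol. This reaction's barrier falls inside the span of eight of ten of the card's barriers. By 0.1 kcal/mol the estimate is too high: a miss smaller than the card's mean error, 0.9 kcal/mol. At the saddle point, in eight of ten of the card's reactions H3-C1 measures between 1.94 Å and 2.12 Å; the card's estimate is 2.07 Å, the calculated length 2.12 Å; in eight of ten of the card's reactions B3-H3 measures between 1.24 Å and 1.26 Å; the card's estimate is 1.24 Å, the calculated length 1.24 Å.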